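Of the bonds to be made and broken in `CO[C:8](=[O:7])[N-:1][N+:3]#[C:5]c1ccccn1>>CO[c:8]1[o:7][c:5](-c2ccccn2)[n:3][n:1]1`, C5-O7 forms and closes a neutral five-membered ring, and none breaks. The reactant is an open chain with two formal charges, a negative one on N1 and a positive one on N3. N1 is bonded to N3 on one side and to the carbonyl carbon C8 on the other. C8 bears the carbonyl oxygen O7 and a methoxy group, whose oxygen is a second oxygen on that carbon; the one that reaches C5 is the carbonyl oxygen O7. N3 is triply bonded to C5, and C5 carries a pyridine ring, attached through the ring carbon next to the pyridine nitrogen. O7 and C5 are the two end atoms of the five-atom stretch O7, C8, N1, N3, C5, and the new ring consists of these five atoms. In the same step, C8-O7 drops to a single bond, N1-C8 rises to a double bond, and C5-N3 goes from a triple to a double bond, which leaves N1 and N3 uncharged.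
Of this reaction's class 31 reactions are computed by us and summarised on a card (the numbers of one class's reactions, counted together); each is, as drawn, a ring closure of an N-acyl nitrile imine to a 1,3,4-oxadiazole; these reactions all start from a nitrile imine with a methoxycarbonyl group on the end nitrogen and a carbon group on the nitrile carbon. Electronic energies throughout, at ωB97M-V/def2-TZVP//B3LYP-D3(BJ)/def2-SVP in the gas phase; barriers are measured from the minimum at the reactant end of the path. From 6.4 kcal/mol to 7.9 kcal/mol run the middle eight tenths of the card's barriers; the median of all is 7.0 kcal/mol. As an estimate for a member left out, the median of the others has a mean absolute error of 0.6 kcal/mol; for 90% of the members it lies within two kcal/mol. Made without this reaction, the estimate is 7.0 kcal/mol. This reaction's own calculation finds a barrier of 7.5 kcal/mol. This barrier lies inside the span in which eight of ten of the card's barriers lie. The estimate stands 0.5 kcal/mol too low, which is about as large as the 0.6 kcal/mol that the card errs by on the mean. At the saddle point, C5-O7 measures 2.17 Å to 2.24 Å in eight of ten of the card's reactions, 2.23 Å by the card's estimate and 2.21 Å in the calculation.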